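Student: What happens to this anion, bond by bond, and how much energy does it take?

Tutor: Let us start with the drawing, with numbers on the reacting atoms: `COc1ccc([C:1]2([C:3](=[O:6])[N-:5][Br:2])CCC2)cc1>>COc1ccc([C:1]2([N:5]=[C:3]=[O:6])CCC2)cc1.[Br-:2]`

On the left, C1 is a carbon of a four-membered ring of carbons. C1 carries two further groups: a benzene ring with a methoxy group on it, and C3, a carbonyl carbon. C3 is double-bonded to O6 and single-bonded to N5. N5 bears the negative charge and also holds Br2.

Now compare the right side. C1 still sits in the four-membered ring and still carries the benzene ring, but the atom bonded to it in place of C3 is N5. C3 stands between N5 and O6, with a double bond to each, and Br2 has gone off as a bromide ion. So the drawing tells us which bonds must change: C1-N5 forms, C1-C3 breaks, N5-Br2 breaks, and C3-N5 rises to a double bond.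

As drawn, from left to right, this step is a Hofmann rearrangement of an N-haloamide anion to an isocyanate and a halide ion.

Where the energy goes and how the three bonds are timed are open questions, and for those we turn to a calculation. Two conventions come first. Unless something else is named, barriers are counted from the minimum at the reactant end of the path and given in electronic energy, in a conductor-like polarizable continuum model of water, at B3LYP-D3(BJ)/ma-def2-SVP (with p functions on hydrogen); the geometries were optimised in that medium too. Charges are IAO charges and bond orders are Wiberg bond orders in the IAO basis.

Keep your eye on C1, N5 and Br2 as we walk along the path. 3% of the way along the stretch of the path in which the bonds change, the electronic energy at B3LYP-D3(BJ)/ma-def2-SVP (with p functions on hydrogen) in a conductor-like polarizable continuum model of water lies 5.0 kcal/mol above the minimum at the reactant end of the path; C1-N5 measures 2.40 Å (bond order 0.04), C1-C3 measures 1.61 Å (0.82), N5-Br2 measures 2.15 Å (0.81).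

Where does the transition state lie? The transition state comes at 32% of the stretch of the path in which the bonds change.

How high is that saddle point? The calculation gives a barrier of 12.3 kcal/mol at B3LYP-D3(BJ)/ma-def2-SVP (with p functions on hydrogen) in a conductor-like polarizable continuum model of water, in electronic energy, above the minimum at the reactant end of the path. Beside it stands a barrier of 18.4 kcal/mol at ωB97M-V/def2-TZVP//B3LYP-D3(BJ)/ma-def2-SVP (with p functions on hydrogen) in a conductor-like polarizable continuum model of water, in electronic energy, above the minimum at the reactant end of the path.

How do the three bonds stand against one another at that point? N5-Br2 is further along than C1-C3 at the transition state, and at the transition state, C1-N5 is less advanced than C1-C3.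

Is this transition state early or late? Early or late is judged here by the bond orders: on average the three forming and breaking bonds have come 40% of their way at the transition state (early under 40%, late over 60%), which makes it central; the place on the way, in per cent of the stretch, is a second measure.

Do the bonds change together, or one after the other? Along the path C1-C3 changes before C1-N5, and along the path C1-N5 lags behind N5-Br2. The path has a single stage.

Now return to C1-N5, the new bond, and to Br2 on N5. 74% of the way along the stretch of the path in which the bonds change, the electronic energy at B3LYP-D3(BJ)/ma-def2-SVP (with p functions on hydrogen) in a conductor-like polarizable continuum model of water lies 15.2 kcal/mol below the minimum at the reactant end of the path; C1-N5 measures 1.78 Å (bond order 0.64), C1-C3 measures 2.17 Å (0.10), N5-Br2 measures 3.02 Å (0.01).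

At 74% of that stretch the path is not yet at its end: the energy there lies 29.2 kcal/mol above the minimum at the product end of the path. The step as a whole comes to a reaction energy of -44.4 kcal/mol at B3LYP-D3(BJ)/ma-def2-SVP (with p functions on hydrogen) in a conductor-like polarizable continuum model of water, in electronic energy, between the minima at the two ends of the path.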